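`C[c:3]1[n:1][n:5][n:9](-c2cccc(C3OCCO3)c2)[n:6]1`

C3-N1 and N9-N5 are the two bonds that have to break, and this reaction makes no bond between atoms that were apart in the starting material. The other two changes happen in bonds already there: C3-N6 ends up as a triple bond in the organic product, and N5-N1 ends up as the triple bond of dinitrogen. Written out with its labels, the reaction is `C[c:3]1[n:1][n:5][n:9](-c2cccc(C3OCCO3)c2)[n:6]1>>C[C:3]#[N+:6][N-:9]c1cccc(C2OCCO2)c1.[N:1]#[N:5]`.

The starting material is the tetrazole `C[c:3]1[n:1][n:5][n:9](-c2cccc(C3OCCO3)c2)[n:6]1`. Its ring is five-membered, with four nitrogens and one carbon. Going round the ring from the carbon, the atoms are C3, N1, N5, N9 and N6, and N6 closes back onto C3. C3 carries a methyl group and N9 carries an aryl group, while N1, N5 and N6 carry no substituent. The two substituted ring atoms are separated by N6 on one side and by N1 and N5 on the other.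

The aryl group is a benzene ring bound to N9 through one of its carbons. Meta to that carbon sits a dioxolane ring, five-membered, with two oxygens and three carbons. It is joined to the benzene ring through its carbon between the two oxygens, which makes it a cyclic acetal.

Breaking the two bonds cuts the tetrazole ring into two fragments. N1 and N5 leave as dinitrogen, `N#N`. The other fragment is the nitrile imine `C[C:3]#[N+:6][N-:9]c1cccc(C2OCCO2)c1`, an open chain of C3, N6 and N9. The methyl group stays on C3, N6 bears a formal positive charge and N9 a formal negative charge. N9 keeps the aryl group, with the dioxolane ring still at its meta position.

A card of this reaction's class is counted over 39 reactions that we have computed ourselves, each with a path that joins its two ends; each is, as drawn, a loss of dinitrogen from a 2,5-disubstituted tetrazole to a nitrile imine; all of them have an acceptor group, an alkyl group or a substituted alkyl group as their varied group; this reaction, of which the same holds, is not among them. At ωB97M-V/def2-TZVP//B3LYP-D3(BJ)/def2-SVP in the gas phase, all energies are electronic; a barrier counts from the minimum at the reactant end of the path. The card's median barrier, 51.5 kcal/mol, serves as the estimate for this reaction; eight of ten of the card's barriers lie between 45.7 kcal/mol and 52.9 kcal/mol. The card's test on itself: each member is left out in turn and given the median of the others; the mean absolute error is 2.3 kcal/mol, and 79% of the estimates lie within two kcal/mol. This reaction's barrier from the calculation itself is 46.6 kcal/mol. This barrier lies inside the span in which eight of ten of the card's barriers lie. The estimate is 4.9 kcal/mol too high; this miss is larger than the card's mean error, 2.3 kcal/mol. At the saddle point, C3-N1 measures 1.78 Å to 1.83 Å in eight of ten of the card's reactions; the estimate, their median, is 1.81 Å, the calculated length 1.78 Å, 0.03 Å apart; N9-N5 measures 2.13 Å to 2.26 Å in eight of ten of the card's reactions; the estimate, their median, is 2.16 Å, the calculated length 2.19 Å, 0.03 Å apart. By how far its bonds have changed, this is a late transition state.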